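The two partners are `C[O:3][C:5]#N` and `[NH:1]=[C:7](O)O`. In the cyanate the oxygen O3 carries a methyl group and is bonded to C5, the carbon of the cyano group. In the second molecule C7 bears two hydroxyl groups and is drawn with a double bond to N1, which carries one hydrogen. The product `C[O:3][C:7](O)(O)[NH:1][C:5]#N` shows what must happen. C5-N1 forms, O3-C7 forms, and O3-C5 breaks. In the drawn structures C7-N1 drops to a single bond. The methoxy group thus moves from one carbon to the other, while the cyano group ends up on nitrogen. The reacting atoms N1, C5, O3 and C7 form a ring of four atoms at the transition state.

From the structures alone, the forecaster reasoned that N1 would act as the nucleophile toward the electrophilic carbon C5. It expected C5-N1 to change before O3-C5, since the oxygen should leave only once charge has gathered on it. The forecaster pictured a path in two stages through one saddle, with attack by nitrogen and then migration of the oxygen. The forecaster judged that the transition state would be central, with the attack advanced and the migration still to come. For the barrier the forecaster argued from the compact four-membered arrangement, from the cost of parting oxygen from the cyano carbon and from the lost conjugation of the cyanate.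

Two conventions are needed to follow the path. For the energies, the level is B3LYP-D3(BJ)/def2-SVP in the gas phase and the energies are given in electronic energy, unless something else is named; a barrier is counted from the complex of the two partners. For the bonds, the bond orders are of Wiberg's kind, in the IAO basis.

What to look at near the reactant end is the contact between nitrogen and the cyano carbon, set against the two bonds of the oxygen: at 26% of the stretch of the path in which the bonds change the electronic energy at B3LYP-D3(BJ)/def2-SVP in the gas phase is 41.1 kcal/mol above the complex of the two partners, with C5-N1 at 1.82 Å (bond order 0.38), O3-C7 at 2.39 Å (0.03), O3-C5 at 1.37 Å (0.99).

Where does the top of the profile lie, and how high is it? In the calculation, the transition state lies at 55% of the stretch of the path in which the bonds change. The height of the saddle point comes out as a 54.4 kcal/mol barrier in electronic energy above the complex of the two partners at B3LYP-D3(BJ)/def2-SVP in the gas phase. A single-point energy on the same geometry yields a 55.8 kcal/mol barrier in electronic energy above the complex of the two partners at ωB97M-V/def2-TZVP//B3LYP-D3(BJ)/def2-SVP in the gas phase. On the height, the blind forecast of 32.0 kcal/mol for the barrier in electronic energy above the complex of the two partners at B3LYP-D3(BJ)/def2-SVP in the gas phase was 22.4 kcal/mol too low. The blind forecast that the transition state would be central holds: judged by how far the bond changes have come, the transition state is central.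

Do the three bonds change in one sweep, and in which sequence? For the new bond of the oxygen the computed bond orders give an answer: along the path O3-C7 lags behind C5-N1. The same holds against the bond that the oxygen gives up, where along the path O3-C7 lags behind O3-C5. Regarding the other pair of bonds, the blind forecast that C5-N1 would change before O3-C5 along the path has the numbers leaning its way: near the reactant end they put C5-N1 ahead, though not by enough on every measure for a firm call. As to the shape of the path, the forecast that the path would run in two stages does not hold: the path has a single stage.

What remains to be seen is the product end, where the place of the methoxy oxygen between its two carbons is the thing to check: at 99% of the stretch of the path in which the bonds change the electronic energy at B3LYP-D3(BJ)/def2-SVP in the gas phase is 16.6 kcal/mol above the complex of the two partners, with C5-N1 at 1.35 Å (bond order 1.16), O3-C7 at 1.49 Å (0.86), O3-C5 at 2.31 Å (0.03).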